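Look at the board with me and read this step from left to right: `C[C:4]#[N+:5][CH2-:3].CCC(=O)/[CH:1]=[CH:6]\C>>CCC(=O)[C@@H:1]1[CH2:3][N:5]=[C:4](C)[C@@H:6]1C`. The first thing the forecaster thought was that the dipole would be electron-rich and the alkene electron-poor, and it reasoned that the highest occupied orbital of the dipole would govern their meeting.

As drawn, from left to right, this step is a 1,3-dipolar cycloaddition of a nitrile ylide to an alkene. Partner A is `[CH2-:3][N+:5]#[C:4]C`, which bears C3, C4 and N5, and partner B is `C/[CH:6]=[CH:1]\C(=O)CC`, which bears C1 and C6. Now read the atoms off the drawing. C3 is the methylene end of partner A, N5 stands in the middle, and C4 is the nitrile carbon that carries a methyl group. In partner B, C1 carries the ketone and C6 carries a methyl group. Two bonds form, C4-C6 and C3-C1. The product is a five-membered ring with one nitrogen in it.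

Where should that orbital reach furthest? The forecaster reasoned that its larger lobe would sit on C4 and that C4 would seek C6 as the carbon that the ketone would deplete. The forecaster concluded that C4-C6 should be the more advanced bond at the saddle point and that C3-C1 should trail it.

How high should the barrier be? The forecaster judged that a nitrile ylide would be a very reactive dipole and the conjugated ketone a good partner, and it expected the two to react readily. Two things should still add to the barrier: the methyl on C6 would hamper the approach of C4, and the s-cis carbonyl would get in the way of C3 near C1. And where on the path should the saddle point lie? The forecaster reasoned that a strongly exothermic reaction should place it early, with long forming bonds.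

Now you leave the forecast and open the calculation. What follows is electronic energy at PBE0-D3(BJ)/def2-TZVP on geometries from B3LYP-D3(BJ)/def2-SVP in the gas phase, with each barrier counted from the separated molecules, wherever nothing else is named. How high is the saddle point? Start with a barrier of 2.0 kcal/mol in electronic energy above the complex of the two partners at PBE0-D3(BJ)/def2-TZVP//B3LYP-D3(BJ)/def2-SVP in the gas phase. Counted from the separated molecules, the same saddle point has a barrier of -2.3 kcal/mol in electronic energy above the separated molecules at PBE0-D3(BJ)/def2-TZVP//B3LYP-D3(BJ)/def2-SVP in the gas phase. The blind forecast of 9.0 kcal/mol for the barrier in electronic energy above the separated molecules at PBE0-D3(BJ)/def2-TZVP//B3LYP-D3(BJ)/def2-SVP in the gas phase lies 11.3 kcal/mol over the calculated value. The separated molecules first bind to a complex that lies 4.3 kcal/mol below them; the saddle point lies above that complex and below the separated molecules: hence the minus sign.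

And the whole step? The calculation arrives at a reaction energy of -75.8 kcal/mol in electronic energy between the separate, relaxed molecules of the two sides at PBE0-D3(BJ)/def2-TZVP//B3LYP-D3(BJ)/def2-SVP in the gas phase.

What do the two partners pay to reach the geometry of the saddle point? The electronic distortion energy of partner B at B3LYP-D3(BJ)/def2-SVP in the gas phase, 4.4 kcal/mol, is smaller than that of partner A, 6.3 kcal/mol. Set against that cost you find an electronic interaction energy of -13.5 kcal/mol between the two distorted partners at the transition state at B3LYP-D3(BJ)/def2-SVP in the gas phase.

Now turn to the geometry itself. The optimised saddle point has a single imaginary frequency of 216i cm-1. What about the new bonds? This structure shows C4-C6 measuring 2.32 Å at the transition state. The forecast of 2.22 Å for C4-C6 is 0.10 Å shorter than the calculated value and counts as a hit. The other new bond appears with C3-C1 measuring 2.77 Å. The forecast of 2.60 Å for C3-C1 is 0.17 Å shorter than the calculated value. For scale, compare the closed ring, with C4-C6 measuring 1.53 Å at the product end of the path and C3-C1 measuring 1.56 Å.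

How far have the bonds come at that point? By bond order is meant the Wiberg bond order in the IAO basis, by charge the IAO charge, at B3LYP-D3(BJ)/def2-SVP. You can read a C4-C6 bond order of 0.26 at the transition state and a C3-C1 bond order of 0.13. Inside the partners, the structure carries a C6-C1 bond order of 1.58 and a C3-N5 bond order of 1.50. As a share of the whole path, C4-C6 stands at 25% of its change in bond order, and C3-C1 stands at 13% of its change in bond order. On average the two forming bonds stand at 19% of their change in bond order.

So what does the saddle point look like on the path? The blind forecast that the transition state would be early holds: the saddle point is early.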